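What does the drawing commit us to before any energy is mentioned? The reaction as drawn is `c1cc[c:3]([CH-:6][O:2][CH2:9]/[CH:8]=[CH:4]/C2CC2)cc1>>c1cc[c:3]([C@@H:6]([C@@H:4](C2CC2)[CH:8]=[CH2:9])[O-:2])cc1`. C6 bears the negative charge and is bonded to O2 and to C3 of the phenyl ring. C4 bears the cyclopropyl group and is double-bonded to C8. C9 is the methylene end of that chain, and it is the atom joined to O2. Comparing the two sides, C4-C6 forms and C9-O2 breaks. C8-C9 rises to a double bond and C4-C8 drops to a single bond. O2 carries the negative charge on the right.

The step drawn here, read from left to right, is a [2,3]-Wittig rearrangement.

What should such a step cost? The forecaster reasoned that the phenyl group would spread the charge at C6. It expected that to lower the starting energy and so raise the barrier. The cyclopropyl group on C4 should add a little cost at the transition state, where C4 would become tetrahedral. The forecaster argued that the anion should have no solvation to lose, and that the short chain should reach the cyclic geometry easily.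

And the far end of the step? The forecaster reasoned that a carbon-carbon bond would replace a carbon-oxygen bond while the double bond merely moved. It thought the main gain should come from charge moving off carbon onto oxygen. Lost cyclopropyl conjugation and two adjacent stereocentres should trim that gain a bit.

Before any number can be trusted, a reader has to know what kind of number it is. What follows is electronic energy at ωB97M-V/def2-TZVP on geometries from B3LYP-D3(BJ)/def2-SVP in the gas phase wherever nothing else is named, with each barrier counted from the reactant at its lowest located minimum.

How high, then, is the saddle point? The climb comes out as an 8.9 kcal/mol barrier in electronic energy above the reactant at its lowest located minimum at ωB97M-V/def2-TZVP//B3LYP-D3(BJ)/def2-SVP in the gas phase. The blind forecast of 17.0 kcal/mol for the barrier in electronic energy above the reactant at its lowest located minimum at ωB97M-V/def2-TZVP//B3LYP-D3(BJ)/def2-SVP in the gas phase lies 8.1 kcal/mol over the calculated value.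

Is that figure tied to its zero? The minimum at the reactant end of the path is a starting point of its own, and it needs checking. That second starting point carries an 8.9 kcal/mol barrier in electronic energy above the minimum at the reactant end of the path at ωB97M-V/def2-TZVP//B3LYP-D3(BJ)/def2-SVP in the gas phase.

Does the barrier depend on the method, with every geometry left as it stands? The barrier in electronic energy above the reactant at its lowest located minimum in the gas phase, always with the saddle point and the minima on both sides as optimised at B3LYP-D3(BJ)/def2-SVP, comes to 4.1 kcal/mol at B3LYP-D3(BJ)/def2-SVP, 3.5 kcal/mol at B3LYP-D3(BJ)/6-31G(d), 3.3 kcal/mol at B3LYP-D3(BJ)/def2-TZVP, 5.2 kcal/mol at PBE0-D3(BJ)/def2-TZVP and 8.9 kcal/mol at ωB97M-V/def2-TZVP.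

How far does each move from the value at the level of the geometries? Begin with the two changes of basis set. Set against B3LYP-D3(BJ)/def2-SVP, B3LYP-D3(BJ)/6-31G(d)//B3LYP-D3(BJ)/def2-SVP moves the barrier, counted from the reactant at its lowest located minimum, by 0.5 kcal/mol, which counts as about the same, both in electronic energy in the gas phase. Next comes the second basis set. Set against B3LYP-D3(BJ)/def2-SVP, B3LYP-D3(BJ)/def2-TZVP//B3LYP-D3(BJ)/def2-SVP moves the barrier, counted from the reactant at its lowest located minimum, by 0.8 kcal/mol, which counts as about the same, both in electronic energy in the gas phase. Now a change of functional. Set against B3LYP-D3(BJ)/def2-SVP, PBE0-D3(BJ)/def2-TZVP//B3LYP-D3(BJ)/def2-SVP raises the barrier, counted from the reactant at its lowest located minimum, by 1.1 kcal/mol, both in electronic energy in the gas phase.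

Where does the step lead? The path ends with a reaction energy in electronic energy between the minima at the two ends of the path at ωB97M-V/def2-TZVP//B3LYP-D3(BJ)/def2-SVP in the gas phase that comes to -22.1 kcal/mol. A second count gives a reaction energy in electronic energy between the minima at the two ends of the path at B3LYP-D3(BJ)/def2-SVP in the gas phase that comes to -16.0 kcal/mol. A third count gives a reaction energy in electronic energy between the separate, relaxed molecules of the two sides at ωB97M-V/def2-TZVP//B3LYP-D3(BJ)/def2-SVP in the gas phase that comes to -26.7 kcal/mol. The blind forecast of -33.0 kcal/mol for the reaction energy in electronic energy between the separate, relaxed molecules of the two sides at ωB97M-V/def2-TZVP//B3LYP-D3(BJ)/def2-SVP in the gas phase lies 6.3 kcal/mol under the calculated value.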